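Notes to self on the methoxyfuran plus dicyanoalkene case. What the forecaster could see: the two drawn reactants, the drawn product, the list of bonds that change, and the level and medium that were asked about. What stayed hidden from it: every energy, every length, every bond order of the calculation.

Structures to begin with. The labelled reaction is `CO[c:2]1o[cH:1][cH:6][cH:3]1.N#C/[CH:4]=[CH:7]\C#N>>CO[C@:2]12O[C@H:1]([CH:6]=[CH:3]1)[C@H:7](C#N)[C@@H:4]2C#N`. For the names, partner A is `CO[c:2]1[cH:3][cH:6][cH:1]o1`, which bears C1, C2, C3 and C6, and partner B is `N#C/[CH:4]=[CH:7]\C#N`, which bears C4 and C7. Partner A is a five-membered ring with one ring oxygen, and the methoxy group stands on C2. C1 is the other carbon next to the ring oxygen and bears a hydrogen. Partner B is an alkene with a cyano group on each of its two carbons. C2-C4 forms and C1-C7 forms, so a new six-membered carbon ring closes, bridged by the old ring oxygen. In the drawings, C3-C6 rises to a double bond. C2-C3 drops to a single bond, and C6-C1 drops to a single bond too. C4-C7 drops to a single bond. At the saddle point the reacting atoms form a ring of six atoms, in the endo arrangement.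

Now the forecast, shortened. The forecaster reasoned that the methoxy group pushes electron density into the ring and that the unsubstituted carbon next to the oxygen would carry the largest share of the filled frontier orbital. It reasoned that the two cyano groups pull density out of the alkene carbons. From this the forecaster expected the bond at the unsubstituted ring carbon to be at an ordinary forming distance at the saddle point. The other new bond was expected to be much longer, since the forecaster thought the methoxy-bearing carbon could hold a developing positive charge with help from the oxygen lone pair. For the barrier, the forecaster argued that the ring would have to give up its special stabilisation, which should keep the barrier from being small. It also expected the push-pull pairing of the two partners to bring the barrier down compared with an unactivated ring. On position, the forecaster reasoned that one developed bond, one undeveloped bond and a reaction expected to release only some heat should give a central transition state.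

On to the calculation, geometry before energy. The optimised saddle point has C1-C7 measuring 1.95 Å at the transition state. On that distance, the forecast of 2.10 Å for C1-C7 was 0.15 Å too long, which counts as a hit. The bond at the methoxy-bearing carbon comes next, with C2-C4 measuring 2.27 Å. The forecast of 2.75 Å for C2-C4 was 0.48 Å too long. For reference, the finished adduct shows C2-C4 measuring 1.58 Å at the product end of the path and C1-C7 measuring 1.59 Å.

Convention for the bonding numbers: bond orders are Wiberg bond orders in the IAO basis and charges are IAO charges, at B3LYP-D3(BJ)/def2-SVP. On that scale, C1-C7 stands at 58% of its change in bond order at the transition state, and C2-C4 stands at 34% of its change in bond order. The same analysis assigns a synchronicity of 0.73 at the transition state. Averaged, the two forming bonds have made 46% of their change in bond order on average at the transition state. Where the saddle point lies along the way: the blind forecast that the transition state would be central holds: the saddle point is central.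

Two side notes for later use. In the orbital energies, the gap from the HOMO of partner A to the LUMO of partner B at B3LYP-D3(BJ)/def2-SVP, 2.5 eV, is smaller than the gap from the HOMO of partner B to the LUMO of partner A at B3LYP-D3(BJ)/def2-SVP, 9.1 eV. In the charges, partner A has given up 0.33 e of charge at the transition state.

Energies at the end. Convention: the level is ωB97M-V/def2-TZVP//B3LYP-D3(BJ)/def2-SVP in the gas phase and the energies are given in enthalpy, unless something else is named; a barrier is counted from the separated molecules. For the whole step the calculation gives a reaction energy of -16.7 kcal/mol in enthalpy between the separate, relaxed molecules of the two sides at ωB97M-V/def2-TZVP//B3LYP-D3(BJ)/def2-SVP in the gas phase. The climb to the saddle point comes out as a barrier of 11.8 kcal/mol in enthalpy above the separated molecules at ωB97M-V/def2-TZVP//B3LYP-D3(BJ)/def2-SVP in the gas phase. Against this number, the blind forecast of 15.5 kcal/mol for the barrier in enthalpy above the separated molecules at ωB97M-V/def2-TZVP//B3LYP-D3(BJ)/def2-SVP in the gas phase was 3.7 kcal/mol too high.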